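`CC(=O)OC[C:8]1([N+:3](C)(C)[O-:6])CC[CH2:2]1`

Take the bonds that have to be made and broken, H2-O6, H2-C2 and C8-N3, and find them in the drawing of this step: `CC(=O)OC[C:8]1([N+:3](C)(C)[O-:6])CC[CH2:2]1>>CC(=O)OC[C:8]1=[CH:2]CC1.C[N:3](C)[OH:6]`. The step drawn here, read from left to right, is a Cope elimination. What are you looking at on the left? The reactant, `CC(=O)OC[C:8]1([N+:3](C)(C)[O-:6])CC[CH2:2]1`, is built on a four-membered carbon ring. Now place the groups: C8 carries N3 and a methylene that leads through oxygen to an acetate ester. What does N3 hold? It holds two methyl groups and O6, with a positive formal charge on N3 and a negative one on O6. C2 is a ring methylene bonded to C8, and H2 is one of its two hydrogens. What stands on the right? You find two separate molecules. One is `CC(=O)OC[C:8]1=[CH:2]CC1`, a cyclobutene that bears the ester side chain on C8. The other is `C[N:3](C)[OH:6]`, dimethylhydroxylamine, with N3 and O6 neutral. Which bond is new? H2-O6 forms, as H2 passes from C2 to O6, and H2-C2 is lost. C8-N3 breaks, and N3 leaves the ring with its methyl groups and O6. C2-C8 rises to a double bond, and C2 ends with one hydrogen.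

Both levels are run on one set of geometries, from B3LYP-D3(BJ)/def2-SVP; the comparison is of electronic energies in the gas phase; by reaction energy is meant the difference between the separate, relaxed molecules of the two sides. This step's reaction energy is 2.2 kcal/mol at B3LYP/def2-SVP and 12.9 kcal/mol at B3LYP-D3(BJ)/def2-SVP: a shift of +10.7 kcal/mol. Within the class, over 81 counted steps, the median shift is +8.3 kcal/mol and eight of ten fall between +6.8 kcal/mol and +10.5 kcal/mol; this step is among those counted and lies over that span. On a further step of the class, add 8.3 kcal/mol to the value at B3LYP/def2-SVP, and the result estimates that step's reaction energy at B3LYP-D3(BJ)/def2-SVP, give or take 2.2 kcal/mol, as far as that span reaches from the median; what the margin covers is the shift's spread among the counted steps, not the error of either level. Worked on this step, 2.2 kcal/mol plus 8.3 kcal/mol makes 10.5 kcal/mol, where B3LYP-D3(BJ)/def2-SVP gives 12.9 kcal/mol; the two values lie 2.4 kcal/mol apart, outside the margin; the rule aside, 10.7 kcal/mol separates the value at B3LYP/def2-SVP from the value at B3LYP-D3(BJ)/def2-SVP.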